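The starting structure `C[Si](C)(C)[C@H:2]1[C:5](=O)[CH:6]=[C:3]1C(F)F` is a four-membered ring with a ketone in it. C2 is a ring carbon that bears the trimethylsilyl group and one hydrogen. C5 is the carbonyl carbon, C6 is a ring carbon with one hydrogen, and C3 bears the difluoromethyl group and is joined to C6 by the ring's double bond. C2 is bonded to both C3 and C5, so the silyl-bearing carbon stands next to the carbonyl carbon. Opening the ring gives a vinylketene whose chain runs through C2, C3, C6 and C5. C5-C2 breaks, C5-C6 rises to a double bond in the ketene, C3-C2 rises to a double bond in the alkene, and C6-C3 drops to a single bond. These four bonds are the same on both paths. What tells the paths apart is the arrangement at the new double bond between C2 and C3. In the E-alkene `C[Si](C)(C)/[CH:2]=[C:3](\[CH:6]=[C:5]=O)C(F)F` the silyl group stands across that double bond from the difluoromethyl group, on the side of C6. In the Z-alkene `C[Si](C)(C)/C=C(/C=C=O)C(F)F` it stands on the side of the difluoromethyl group. The two paths take their names from these alkenes.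

The forecaster pictured the E-alkene path as an inward turn of the silyl group toward the forming chain. The forecaster pictured the Z-alkene path as an outward turn of that group. The forecaster reasoned that the silicon-carbon antibonding orbitals would accept density from the filled orbital developing on the breaking bond. It reasoned that this overlap would be available only on the inward turn. It argued that the size of the silyl group would cancel part of this electronic bias. The forecaster expected that the E-alkene path would have the lower barrier and that the size of the group would trim the gap between the paths.

What follows is electronic energy at ωB97M-V/def2-TZVP on geometries from B3LYP-D3(BJ)/def2-SVP in the gas phase wherever nothing else is named, with each barrier counted from the reactant at its lowest located minimum. The blind forecast that the E-alkene path would have the lower barrier holds: the barrier in electronic energy above the reactant at its lowest located minimum at ωB97M-V/def2-TZVP//B3LYP-D3(BJ)/def2-SVP in the gas phase on the E-alkene path, 25.8 kcal/mol, is lower than that on the Z-alkene path, 29.3 kcal/mol. For the size of the gap, the blind forecast of 2.5 kcal/mol for the gap by which the E-alkene path would lie below the other, both barriers taken in electronic energy above the reactant at its lowest located minimum at ωB97M-V/def2-TZVP//B3LYP-D3(BJ)/def2-SVP in the gas phase, came out 1.0 kcal/mol too small, which counts as a hit. The barrier in electronic energy above the reactant at its lowest located minimum at ωB97M-V/def2-TZVP//B3LYP-D3(BJ)/def2-SVP in the gas phase of the Z-alkene path lies 3.5 kcal/mol above that of the E-alkene path, and the E-alkene path is favoured over the Z-alkene path, of the paths computed. For comparison, the barrier in electronic energy above the reactant at its lowest located minimum at B3LYP-D3(BJ)/def2-SVP in the gas phase on the Z-alkene path, 26.1 kcal/mol, is higher than that on the E-alkene path, 23.9 kcal/mol. From each ring to its open chain, the reaction energy in electronic energy between the separate, relaxed molecules of the two sides at ωB97M-V/def2-TZVP//B3LYP-D3(BJ)/def2-SVP in the gas phase on the E-alkene path, -2.5 kcal/mol, and that on the Z-alkene path, -1.5 kcal/mol, are about the same.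

The next question is how the two transition states differ along the reaction coordinate. The bond to look at in each of them is C5-C2, the one of the four that breaks. The other three change in order. By bond order is meant the Wiberg bond order in the IAO basis, at B3LYP-D3(BJ)/def2-SVP. In bond order, the share of its change in bond order that C5-C2 has made at the E-alkene transition state, 60%, and that at the Z-alkene transition state, 55%, are about the same. Read along the path, the E-alkene transition state is late, while the Z-alkene transition state is central. In distance, C5-C2 at the Z-alkene transition state, 2.10 Å, is shorter than that bond at the E-alkene transition state, 2.17 Å. Does the C5-C2 distance at the transition state go along with the barrier here?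

In this pair the lower barrier in electronic energy above the reactant at its lowest located minimum at ωB97M-V/def2-TZVP//B3LYP-D3(BJ)/def2-SVP in the gas phase goes with the longer C5-C2 distance at the transition state.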